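On the left of `C=[CH:1]C.N[N:8](O)[CH:2]=O>>C=[C:1](C)[CH:2]=O.N[NH:8]O`, C1 carries a methyl group and the hydrogen H1 and is double-bonded to a methylene end. In the other partner N8 carries an amino group, a hydroxyl group and the formyl carbon C2, which is double-bonded to its oxygen and bears a hydrogen of its own. On the right, the formyl group sits on C1 in the place of H1, and the former H1 sits on N8 in the place of the formyl group. The methyl group and the methylene end stay on C1. The amino group and the hydroxyl group stay on N8.

Which bonds must change to get from one side to the other? Two bonds form, C1-C2 and H1-N8, and two break, C1-H1 and N8-C2. The formyl group and the hydrogen trade places between C1 and N8. In the transition state the reacting atoms C1, C2, N8 and H1 form a ring of four atoms.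

What should such a ring cost? The forecaster reasoned that this closed arrangement would be costly to reach. It reasoned that C1-H1 would be strong as a vinylic bond and that N8-C2 would be stiffened by the lone pair of N8. The forecaster guessed a value for the barrier on these grounds of cost.

In what sequence should the bonds move? The forecaster reasoned that the alkene would push C1 onto the carbonyl carbon C2 as the first motion. It reasoned that C2 would then pyramidalise and free the lone pair of N8 to accept H1. H1-N8 was expected to form ahead of the cleavage of N8-C2, and N8-C2 was expected to give way last. The forecaster argued that the transition state would be late because C1-C2 and the hydrogen shift would come before the loss of N8-C2. The path was expected to run in two stages, with bond making and the hydrogen shift and then the expulsion of the nitrogen.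

For the climb itself, what follows is electronic energy at B3LYP-D3(BJ)/def2-SVP in the gas phase wherever nothing else is named, with each barrier counted from the complex of the two partners. For the bonds, charges are IAO charges and bond orders are Wiberg bond orders in the IAO basis.

Where does the transition state lie on the path? The transition state lies at 41% of the stretch of the path in which the bonds change. In the ring of C1, C2, N8 and H1 at that place, at 41% of the stretch of the path in which the bonds change the electronic energy at B3LYP-D3(BJ)/def2-SVP in the gas phase is 67.0 kcal/mol above the complex of the two partners, with C1-C2 at 1.92 Å (bond order 0.49), H1-N8 at 1.32 Å (0.40), C1-H1 at 1.38 Å (0.38), N8-C2 at 1.59 Å (0.76). On its position, the blind forecast that the transition state would be late does not hold: judged by how far the bond changes have come, the transition state is central.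

How high is that saddle point? The calculation gives a 67.0 kcal/mol barrier in electronic energy above the complex of the two partners at B3LYP-D3(BJ)/def2-SVP in the gas phase. Beside it stands a 69.0 kcal/mol barrier in electronic energy above the complex of the two partners at ωB97M-V/def2-TZVP//B3LYP-D3(BJ)/def2-SVP in the gas phase. The blind forecast of 62.0 kcal/mol for the barrier in electronic energy above the complex of the two partners at B3LYP-D3(BJ)/def2-SVP in the gas phase was 5.0 kcal/mol too low.

Do the four bonds change together or one after the other? Along the path C1-H1 and H1-N8 change together. At the transition state, H1-N8 and N8-C2 are about equally far along. For this pair along the path, the blind forecast that H1-N8 would change before N8-C2 along the path has the numbers leaning in its favour: beyond the transition state they put H1-N8 ahead, though not by enough on every measure for a firm call. The forecast that the path would run in two stages does not hold: the path runs in one stage.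

Beyond the transition state the path reaches a second place worth reading, with the same four bonds in view. At 75% of the stretch of the path in which the bonds change the electronic energy at B3LYP-D3(BJ)/def2-SVP in the gas phase is 16.3 kcal/mol above the complex of the two partners, with C1-C2 at 1.55 Å (bond order 0.95), H1-N8 at 1.01 Å (0.88), C1-H1 at 2.41 Å (0.00), N8-C2 at 1.82 Å (0.48).

At 75% of that stretch the path is not yet at its end: the energy there lies 12.1 kcal/mol above the minimum at the product end of the path. This step has a reaction energy in electronic energy between the minima at the two ends of the path at B3LYP-D3(BJ)/def2-SVP in the gas phase that comes to 4.2 kcal/mol.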